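`N/[C:4](C[C:6](=O)[OH:7])=[CH:3]\O`

On C4 of the reactant sit an amino group and a methylene group, and a double bond joins C4 to C3, which carries a hydroxyl group. The methylene group is bonded to C6, the carbon of a carboxylic acid group, whose hydroxyl oxygen is O7. The step as drawn is `N/[C:4](C[C:6](=O)[OH:7])=[CH:3]\O>>N[C@:4]1([CH:3](O)[OH:7])C[C:6]1=O`.

What has to change? C6-C4 forms, C3-O7 forms, C6-O7 breaks, and C4-C3 drops to a single bond. O7 passes from C6 to C3, which ends up with two hydroxyl groups. C4, the methylene carbon and C6 make up a three-membered ring in the product, and C6 keeps its carbonyl group.

Where was the saddle point found? At the saddle point the reacting atoms C3, C4, C6 and O7 form a ring of four atoms. This structure and the minima on both sides were optimised at B3LYP-D3(BJ)/def2-SVP. The levels B3LYP/def2-SVP and ωB97M-V/def2-TZVP are single points on those geometries.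

How much does the barrier depend on the level? What follows is electronic energy at B3LYP-D3(BJ)/def2-SVP in the gas phase wherever nothing else is named, with each barrier counted from the minimum at the reactant end of the path.

What is the dispersion term worth for the barrier? At B3LYP-D3(BJ)/def2-SVP, in electronic energy, the D3(BJ) dispersion term moves the barrier, counted from the minimum at the reactant end of the path, by 0.3 kcal/mol, which counts as about the same.

What happens on going to ωB97M-V/def2-TZVP, which has another functional and another basis set? In electronic energy in the gas phase, the change from B3LYP-D3(BJ)/def2-SVP to ωB97M-V/def2-TZVP//B3LYP-D3(BJ)/def2-SVP moves the barrier, counted from the minimum at the reactant end of the path, by 0.1 kcal/mol, which counts as about the same.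

How high is the barrier itself at each of the three levels? With the saddle point and the minima on both sides kept as optimised at B3LYP-D3(BJ)/def2-SVP, the barrier in electronic energy above the minimum at the reactant end of the path in the gas phase comes to 86.4 kcal/mol at B3LYP-D3(BJ)/def2-SVP, 86.8 kcal/mol at B3LYP/def2-SVP and 86.6 kcal/mol at ωB97M-V/def2-TZVP.

Now the reaction energies, in the same order of levels. The calculation arrives at a 47.6 kcal/mol reaction energy in electronic energy between the minima at the two ends of the path at B3LYP-D3(BJ)/def2-SVP in the gas phase. Next comes a 47.9 kcal/mol reaction energy in electronic energy between the minima at the two ends of the path at B3LYP/def2-SVP//B3LYP-D3(BJ)/def2-SVP in the gas phase. Beside these stands a 45.4 kcal/mol reaction energy in electronic energy between the minima at the two ends of the path at ωB97M-V/def2-TZVP//B3LYP-D3(BJ)/def2-SVP in the gas phase.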